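Which bonds have to be made and broken here, and between which labelled atoms? You read that off the reaction as drawn: `CC[N:7]=[N+:4]=[N-:8].CCO[C:5](C)=[CH2:3]>>CCO[C@@:5]1(C)[N:7](CC)[N:4]=[N:8][CH2:3]1`. The step drawn here, read from left to right, is a 1,3-dipolar cycloaddition of an azide to an alkene.

What do you have on the left? One molecule is ethyl azide, `CC[N:7]=[N+:4]=[N-:8]`: a chain of three nitrogens, with the ethyl group on N7, the formal positive charge on the middle atom N4 and the formal negative charge on the end atom N8. The other is the alkene `CCO[C:5](C)=[CH2:3]`. Its double bond runs from C5, which carries a methyl group and an ethoxy group, to C3, a methylene end.

Which new bonds do you draw? Two bonds form: N7-C5 at the substituted carbon and N8-C3 at the methylene end. What becomes of the double bonds? C5-C3 drops to a single bond, and N7-N4 drops to a single bond.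

And the product? In `CCO[C@@:5]1(C)[N:7](CC)[N:4]=[N:8][CH2:3]1` you count a five-membered ring of N7, N4, N8, C3 and C5, with the ring's one double bond between N4 and N8 and no formal charges. C5 is a stereocentre, drawn as one configuration.

Nothing was optimised in a solvent model: the gas-phase geometries are kept, and the energy in such a model is computed on them as they are; every barrier is taken from the separated molecules; every barrier here is an electronic energy at B3LYP-D3(BJ)/def2-SVP. This step has a barrier of 15.9 kcal/mol in a conductor-like polarizable continuum model of acetonitrile and one of 14.5 kcal/mol in the SMD (solvation model based on density) continuum model of acetonitrile, and the shift is -1.4 kcal/mol. Among the steps counted for the class, 647 in all, this change of model moves the barrier by -1.4 kcal/mol in the median; -1.7 kcal/mol to -1.0 kcal/mol covers eight of ten steps; this step, itself counted, lies within that span. Turning to a further step of this class, the class's rule gives that step's barrier in the SMD model of acetonitrile as the one in the conductor-like model of acetonitrile less 1.4 kcal/mol; the margin that goes with the estimate is 0.4 kcal/mol, the farthest that the span runs from its median; what the margin covers is the shift's spread among the counted steps, not a model's error. Put to this step, the rule gives 15.9 kcal/mol less 1.4 kcal/mol, or 14.5 kcal/mol: to the tenth the barrier computed in the SMD model of acetonitrile; with nothing taken off the gap would be 1.4 kcal/mol.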